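`CC(C)(C)[C:6]1=[C:9](c2cccnc2)[C:5](=[O:1])[C:2](=[O:10])[O:3]1`

The reactant has a ring of five atoms: C6, C9, C5, C2 and O3. A tert-butyl group sits on C6 and a pyridyl ring sits on the next ring atom, C9, and these two carbons share a double bond. C5 carries the carbonyl oxygen O1. Its neighbour C2 carries the carbonyl oxygen O10 and is also bonded to the ring oxygen O3. The step as drawn is `CC(C)(C)[C:6]1=[C:9](c2cccnc2)[C:5](=[O:1])[C:2](=[O:10])[O:3]1>>CC(C)(C)[C:6]([C:9](c1cccnc1)=[C:5]=[O:1])=[O:3].[C-:2]#[O+:10]`.

As drawn, from left to right, this step is a loss of carbon monoxide from a furan-2,3-dione to an alpha-oxoketene.

Which bonds must change? Two bonds break as drawn, O3-C2 and C2-C5, and C2 departs with O10 as carbon monoxide. In the drawn product O3-C6 rises to a double bond, C5-C9 rises to a double bond, C2-O10 rises to a triple bond, and C9-C6 drops to a single bond.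

What should one look for along the way? The forecaster reasoned that O3-C2 would be the weaker and more polarised bond, so that it would change first. It reasoned that stretching this bond would let O3 develop carbonyl character on C6. The forecaster expected C2-C5 to lengthen next as the pi system relaxed toward the ketene. The forecaster concluded that the path would run in one stage, with no discrete intermediate region. The forecaster expected a central transition state with both bonds partly broken. The forecaster guessed a value for the barrier from the fragmentation of a conjugated five-membered ring.

Now to the path itself. Unless something else is named, an energy here is an electronic energy at B3LYP-D3(BJ)/def2-SVP in the gas phase, and a barrier is counted from the minimum at the reactant end of the path. The bond orders are of Wiberg's kind, in the IAO basis. The two bonds to read are O3-C2 and C2-C5: at 50% of the stretch of the path in which the bonds change the electronic energy at B3LYP-D3(BJ)/def2-SVP in the gas phase is 34.1 kcal/mol above the minimum at the reactant end of the path, with O3-C2 at 2.10 Å (bond order 0.22), C2-C5 at 2.14 Å (0.31).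

How high is the barrier? The calculation gives a barrier in electronic energy above the minimum at the reactant end of the path at B3LYP-D3(BJ)/def2-SVP in the gas phase that comes to 34.1 kcal/mol, next to a barrier in electronic energy above the minimum at the reactant end of the path at ωB97M-V/def2-TZVP//B3LYP-D3(BJ)/def2-SVP in the gas phase that comes to 33.6 kcal/mol. On the height of the climb, the blind forecast of 28.0 kcal/mol for the barrier in electronic energy above the minimum at the reactant end of the path at B3LYP-D3(BJ)/def2-SVP in the gas phase lies 6.1 kcal/mol under the calculated value.

Where does the transition state lie? The transition state lies at 51% of the stretch of the path in which the bonds change. The blind forecast that the transition state would be central does not hold: judged by how far the bond changes have come, the transition state is late.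

Do O3-C2 and C2-C5 change together or one after the other? O3-C2 reaches half of its change at 26% of the stretch of the path in which the bonds change, and C2-C5 reaches half of its change at 40% of that stretch. As to the sequence, the blind forecast that O3-C2 would change before C2-C5 along the path has the numbers leaning in its favour: they put O3-C2 ahead, though not by enough on every measure for a firm call.

How many stages does the path run through? The forecast that the path would run in one stage holds: along the path the bonds change in one stage.

Where do the atoms of O3-C2 and C2-C5 stand beyond the transition state? At 99% of the stretch of the path in which the bonds change the electronic energy at B3LYP-D3(BJ)/def2-SVP in the gas phase is 29.3 kcal/mol above the minimum at the reactant end of the path, with O3-C2 at 2.52 Å (bond order 0.07), C2-C5 at 2.76 Å (0.04). The point at 99% of that stretch is not the path's end: its energy stands 6.9 kcal/mol above the minimum at the product end of the path. The step has a reaction energy in electronic energy between the minima at the two ends of the path at B3LYP-D3(BJ)/def2-SVP in the gas phase that comes to 22.4 kcal/mol.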